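`c1ccc([C:6]#[N+:8][CH2-:5])cc1.C[CH:2]=[CH2:1]>>C[C@@H:2]1[C:6](c2ccccc2)=[N:8][CH2:5][CH2:1]1`

`c1ccc([C:6]#[N+:8][CH2-:5])cc1.N#CC[CH:2]=[CH2:1]>>N#CC[C@@H:2]1[C:6](c2ccccc2)=[N:8][CH2:5][CH2:1]1`

Taken from left to right as drawn, each of the two reactions is a 1,3-dipolar cycloaddition of a nitrile ylide to an alkene.

Same in both members: the left-hand side starts from one nitrile ylide, with a phenyl ring on C6, C6 triply bonded to N8, and N8 bonded to the methylene end C5. N8 carries the formal plus charge, C5 the formal minus. Its partner is a terminal alkene, with the double bond between C1 and C2 and hydrogens alone on C1. The right-hand side is one neutral molecule per member: a five-membered ring running C2, C6, N8, C5, C1. New on the right are C6-C2 and C5-C1, the two bonds that close the ring. Nothing is severed outright as drawn, but C2-C1 drops to a single bond, and the carbon-nitrogen triple bond of the ylide appears as a double bond. The one changed group is the substituent on C2: methyl in the methyl member, cyanomethyl in the cyanomethyl member. On both sides it sits directly on C2, an atom whose bonds change: an alkene carbon on the left, a ring carbon next to C6 and C1 on the right. In the cyanomethyl member, a methylene carbon stands between C2 and the cyano group.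

For both members the reaction energy is taken between the separate, relaxed molecules of the two sides, right-hand side less left-hand side; reaction energies are ranked with their signs, the more negative being the lower, and not ranked at 1.0 kcal/mol or less apart; what is compared throughout is the electronic reaction energy in the gas phase; the four numbers rest on the structures optimised at B3LYP-D3(BJ)/def2-SVP.

The reaction energies at B3LYP-D3(BJ)/def2-SVP are -71.5 kcal/mol (the methyl member) and -72.7 kcal/mol (the cyanomethyl member), so that the cyanomethyl member lies 1.2 kcal/mol lower.

The methyl member's reaction energy at B3LYP-D3(BJ)/def2-TZVP amounts to -66.3 kcal/mol, the cyanomethyl member's to -67.7 kcal/mol, so that the cyanomethyl member lies 1.4 kcal/mol lower.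

The difference, the cyanomethyl member's reaction energy less the methyl member's, is what a formal exchange would cost or give: the cyanomethyl member's reaction forwards together with the methyl member's backwards.

The step from B3LYP-D3(BJ)/def2-SVP to B3LYP-D3(BJ)/def2-TZVP changes the reaction energy of the methyl member by +5.2 kcal/mol and that of the cyanomethyl member by +5.0 kcal/mol; the difference reads -1.2 kcal/mol at B3LYP-D3(BJ)/def2-SVP and -1.4 kcal/mol at B3LYP-D3(BJ)/def2-TZVP and so changes by 0.2 kcal/mol.

The count for this class covers 328 pairs built from 315 reactions: a pair's difference changes by a median of 0.5 kcal/mol, against 5.0 kcal/mol for a reaction energy alone, both as sizes; in eight pairs out of ten the change is 1.1 kcal/mol or less; for the 225 pairs that can be ranked at B3LYP-D3(BJ)/def2-SVP, the ranking at B3LYP-D3(BJ)/def2-TZVP is the same in 195, reversed in none and too close to call in 30; this pair was itself counted for the class.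

Looking ahead to the next pair of this class, take the difference as it stands at B3LYP-D3(BJ)/def2-SVP and use that value at B3LYP-D3(BJ)/def2-TZVP: eight pairs out of ten stay within 1.1 kcal/mol; in 195 of the 225 ranked pairs the lower member stays the same; for a single reaction energy the median shift is 5.0 kcal/mol: at least twice a difference's 0.5 kcal/mol; the 1.1 kcal/mol reflects how the differences scatter, not how accurate either level is.

Held against that rule, this pair's difference changes by 0.2 kcal/mol, within the rule's 1.1 kcal/mol; and the cyanomethyl member keeps the lower reaction energy from B3LYP-D3(BJ)/def2-SVP to B3LYP-D3(BJ)/def2-TZVP.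

How often such an estimate holds was counted on some computed cases of the class; for further cases it may hold less often.

B3LYP-D3(BJ)/def2-TZVP puts the reaction energies too high: on the same geometries ωB97M-V/def2-TZVP gives -77.4 kcal/mol for the methyl member and -78.5 kcal/mol for the cyanomethyl member.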